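Which bonds have to be made and broken in `[H]/N=[C:5](C)/[N:3]=[C:7](/C)[N:2](C)C>>[H]/N=[C:5](\C)[N:2](C)C.C[C:7]#[N:3]`, and what becomes of the barrier of a step like this one?

The steps classed with this one are steps that start from one molecule, taken from a public data set and computed anew; they share one pattern of bonds with it: a carbon-nitrogen bond forms, two carbon-nitrogen bonds break and a carbon-nitrogen double bond becomes a triple bond. For the class it counts which bonds change and which of them share an atom, nothing else in the molecule; no member has more than 9 non-hydrogen atoms.

Here N2-C5 forms, C5-N3 and N2-C7 break, and C7-N3 rises to a triple bond. Let us read the reactant carefully, atom by atom. It is one open-chain molecule in which N3 links two carbons, with a single bond to C5 and a double bond to C7; those two carbons are the only neighbours of N3. C5 carries a methyl group and a double bond to a second nitrogen, and that nitrogen bears one hydrogen. C7 carries a methyl group and N2. N2 is a dimethylamino nitrogen with three single bonds: two to its methyl groups and one to C7. Two molecules come out of the step. One is acetonitrile, in which C7 bears its methyl group and the triple bond to N3, and N3 bears nothing else. The other holds the new N2-C5 bond, which puts the dimethylamino group on C5. At the saddle point the reacting atoms N2, C5, N3 and C7 form a ring of four atoms.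

B3LYP-D3(BJ)/def2-SVP, gas phase, for energies, geometries and harmonic frequencies alike; in this class one molecule passes through the saddle point, and both barriers count from the minimum at the reactant end of the path. Vibrations keep half a quantum each even at absolute zero: the zero-point energy; its change on the way to the saddle point goes into the barrier. In electronic energy the barrier is 63.9 kcal/mol, with zero-point energy 62.1 kcal/mol: this step's correction comes to -1.8 kcal/mol. Among 36 steps of this class the correction runs from -2.9 kcal/mol to -1.9 kcal/mol in four cases of five, with -2.2 kcal/mol as its median; the step told here lies over that range. On a further step of the class take 2.2 kcal/mol off the electronic barrier and keep a margin of 0.7 kcal/mol: that held in at least four of five counted steps. For this step the median correction gives 61.7 kcal/mol, the computed barrier 62.1 kcal/mol: a gap of 0.4 kcal/mol, inside the margin; the margin is the longer of that range's two sides from the median, so a step beyond the end nearer the median can still lie inside it.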